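Which groups sit at the reacting atoms of `CC(C)C[C@H]1C[C@@:2]2(C)[N:8]=[N:9][C@@H:1]1[N:6]=[N:4]2>>CC(C)C[C@H]1C[C:2](C)=[N:8][N:9]=[CH:1]1.[N:6]#[N:4]`? C2 bears a methyl group, and its carbon neighbour is a ring methylene. C1 bears a hydrogen, and its carbon neighbour is a ring methine carrying an isobutyl group.

The step drawn here, read from left to right, is a retro-Diels-Alder loss of dinitrogen from the bicyclic adduct of an azine and an alkene.

How is the reactant built? In `CC(C)C[C@H]1C[C@:2]2(C)[N:4]=[N:6][C@H:1]1[N:9]=[N:8]2`, C2 and C1 are the bridgeheads, and three bridges of two atoms each join them. One bridge is N8 and N9, double-bonded to each other. The second is N4 and N6, also double-bonded to each other. The third is the methylene and the methine. Any two bridges and the bridgeheads make a six-membered ring.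

Which bonds break? C2-N4 and N6-C1 break, the two single bonds that tie the bridge of N4 and N6 to the bridgeheads. N4 and N6 leave as `N#N`, with a triple bond between them.

What is new in `C[C:2]1=[N:8][N:9]=[CH:1][C@@H](CC(C)C)C1`? C2-N8 rises to a double bond, C1-N9 rises to a double bond, and N9-N8 drops to a single bond. The molecule is now a single six-membered ring, with C2 bearing the methyl group and C1 the hydrogen.

On geometries from B3LYP-D3(BJ)/def2-SVP throughout: electronic energies in the gas phase, with barriers from the reactant at its lowest located minimum.

At M06-2X/def2-TZVP this step's barrier is 11.6 kcal/mol, at ωB97M-V/def2-TZVP 12.9 kcal/mol: a move by +1.3 kcal/mol.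

Among the 376 steps of its class computed alike the median move is +1.3 kcal/mol; between +1.2 kcal/mol and +1.5 kcal/mol lie eight of ten: this step lies inside that span.

For a next step computed alike expect the barrier at ωB97M-V/def2-TZVP within 0.2 kcal/mol of its barrier at M06-2X/def2-TZVP plus the class's median: of the steps counted, eight of ten or more bear that out.

If nothing is added, this step's barrier at M06-2X/def2-TZVP is 1.3 kcal/mol off the one at ωB97M-V/def2-TZVP; adding the median gives 12.9 kcal/mol and leaves 0.0 kcal/mol: within the allowance.

This step is itself among the 376 steps counted.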